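Which bonds change in the step `O=[c:6]1[o:2][c:9](-c2cccc(C3CCCC3)c2)[n:8][s:7]1>>O=[C:6]=[O:2].c1cc(C2CCCC2)cc([C:9]#[N+:8][S-:7])c1`, and what barrier does the calculation give for it? The step drawn here, read from left to right, is a loss of carbon dioxide from a 1,3,4-oxathiazol-2-one to a nitrile sulfide.

C9-O2 and S7-C6 are the two bonds that have to break, and no bond forms between atoms that are apart in the reactant. C6-O2 rises to a double bond, and C9-N8 becomes a triple bond.

The reactant is a neutral ring of five atoms, running C6, O2, C9, N8, S7 and closing through the bond from S7 back to C6. C6 is the carbonyl carbon of this ring: it carries an oxygen outside the ring and is bonded to O2 and S7. C9 stands between O2 and N8 and carries the one substituent of the ring, a phenyl ring. That phenyl ring bears a cyclopentyl group meta to C9. N8 and S7 carry nothing beyond their ring neighbours, and no ring atom bears a hydrogen. The phenyl and cyclopentyl rings are drawn alike on both sides of the arrow, and the nitrogen-sulfur bond is drawn on both sides as well.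

With C9-O2 and S7-C6 broken, the ring is cut in two places and two molecules stand on the right. New there are the carbon dioxide, with C6 bearing its two oxygens, and the open chain from C9 through N8 to S7. In that chain N8 bears a formal positive charge, and S7, now a terminal atom, bears a formal negative charge.

Both barriers are electronic energies in the gas phase, counted from the reactant at its lowest located minimum, on geometries from B3LYP-D3(BJ)/def2-SVP. This step's barrier reads 33.5 kcal/mol at B3LYP-D3(BJ)/def2-SVP and 32.8 kcal/mol at B3LYP-D3(BJ)/def2-TZVP, a move by -0.7 kcal/mol. The 170 steps of its class computed alike show -0.6 kcal/mol in the median for that change, eight of ten between -1.0 kcal/mol and -0.3 kcal/mol: this step lies inside that span. Add the class's median to a barrier at B3LYP-D3(BJ)/def2-SVP: in eight of ten or more of these steps the sum lay within 0.4 kcal/mol of the barrier at B3LYP-D3(BJ)/def2-TZVP; on a next step of the class allow for as much. For this step too the sum came within the allowance: 32.9 kcal/mol, 0.1 kcal/mol from its barrier at B3LYP-D3(BJ)/def2-TZVP; without the median added the miss is 0.7 kcal/mol; this step is itself among the 170 steps counted. On the same geometries the more reliable ωB97M-V/def2-TZVP gives this step a barrier of 41.0 kcal/mol.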